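`O1[CH2:9][C@H:6]1/[CH:7]=[NH+:5]\[CH2-:1]`

Look at the groups on the reacting atoms: C6 and C9 are the two carbons of an oxirane ring, and C6 also carries C7, the carbon end of an iminium unit whose nitrogen N5 holds a hydrogen, a positive charge and the methylene C1, which has the negative charge. The step as drawn: `O1[CH2:9][C@H:6]1/[CH:7]=[NH+:5]\[CH2-:1]>>O1[CH2:9][CH2:1][NH:5][CH:7]=[CH:6]1`. The steps of one class all share one pattern of changing bonds between the same elements; in this step a carbon-carbon bond forms, a carbon-carbon bond breaks, a carbon-carbon single bond becomes a double bond and a carbon-nitrogen double bond becomes a single bond; the members are steps that start from one molecule, taken from a public data set and computed anew. Of a structure only the changing bonds, and which of them have an atom in common, decide on membership; 9 non-hydrogen atoms is the largest member's size. Reactant and product are isomers, and the two formal charges of the reactant cancel. C9 is a ring methylene with two hydrogens, bonded to the ring oxygen and to C6. C6 has one hydrogen and is the one stereocentre of the reactant; C7 has one hydrogen too. C1 and C9 stand four bonds apart along the chain through N5, C7 and C6. C9-C1 forms, which joins the end of the chain to the ring methylene. C9-C6 breaks, which opens the oxirane at its carbon-carbon bond. C6-C7 rises to a double bond. The product `[CH:7]1=[CH:6]O[CH2:9][CH2:1][NH:5]1` is a six-membered ring with oxygen and nitrogen in it and no formal charges. C9 now bears C1 where it bore C6, C6 bears the double bond to C7 and is a stereocentre no longer, and N5 is a neutral ring nitrogen. Barriers from the minimum at the reactant end of the path, in electronic energy, in the gas phase, on geometries optimised at B3LYP-D3(BJ)/def2-SVP. At B3LYP-D3(BJ)/def2-SVP this step's barrier is 31.9 kcal/mol, at ωB97M-V/def2-TZVP 33.3 kcal/mol: a move by +1.4 kcal/mol. The class's own record, 38 steps computed alike: a median move of +0.7 kcal/mol, eight of ten from -3.6 kcal/mol to +3.0 kcal/mol: this step lies inside that span. The class's median move, +0.7 kcal/mol, is smaller than the allowance, so it is the allowance that counts; the barrier at ωB97M-V/def2-TZVP of a next step computed alike is estimated by its barrier at B3LYP-D3(BJ)/def2-SVP with the class's median added, give or take 4.3 kcal/mol: in the class itself that held for eight of ten or more of the steps. With nothing added this step's barriers at B3LYP-D3(BJ)/def2-SVP and at ωB97M-V/def2-TZVP lie 1.4 kcal/mol apart; once the median is added the distance is 0.7 kcal/mol (the sum: 32.6 kcal/mol): within the allowance. This step is one of the 38 steps counted.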